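The bonds we have to make and break stand in this drawing: `N#C[C:5]#[C:4][CH2:2][B:9]1OCCO1.CC(C)[CH:3]=[O:6]>>CC(C)[C@@H:3]([C:5](C#N)=[C:4]=[CH2:2])[O:6][B:9]1OCCO1`. C5-C3 forms, B9-O6 forms, and C2-B9 breaks. The step drawn here, read from left to right, is a propargylboration of an aldehyde, in which the far end of the triple bond takes the carbonyl carbon over a ring of six. Partner A is `N#C[C:5]#[C:4][CH2:2][B:9]1OCCO1`, which bears C2, C4, C5 and B9, and partner B is `CC(C)[CH:3]=[O:6]`, which bears C3 and O6.

Let us read the atoms around those bonds. C2 is a methylene carbon that carries the boron B9, and B9 sits in a ring of five atoms with two oxygens. C4 and C5 share the triple bond, and C5 also carries the cyano group. C3 is the carbonyl carbon, with an isopropyl group on it and O6 as its oxygen. Three more bonds are redrawn on the way across: C4-C2 rises to a double bond, O6-C3 drops to a single bond, and the triple bond C5-C4 appears as a double bond in the product.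

That leaves us with open questions. Do the boron-oxygen bond and the new carbon-carbon bond keep pace? Which partner gives electrons? What does it cost to bend each partner into shape?

We start with the geometry. At the saddle point the reacting atoms form a ring of six atoms. The optimised structure has C5-C3 at 2.20 Å and B9-O6 at 1.48 Å and C2-B9 at 1.85 Å at the transition state, with a single imaginary frequency of 372i cm-1.

How far has each bond come? Charges are IAO charges and bond orders are Wiberg bond orders in the IAO basis, at B3LYP-D3(BJ)/def2-SVP. In the calculation, B9-O6 has made 69% of its change in bond order at the transition state. For the other two, C5-C3 has made 32% of its change in bond order, and C2-B9 has made 43% of its change in bond order. As for the sequence, along the path C5-C3 lags behind B9-O6, and along the path B9-O6 changes before C2-B9. Along the path C2-B9 and C5-C3 change together. Along the path the bonds change in one stage, and the saddle point is central.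

Now the flow of electrons: partner B has given up 0.17 e of charge at the transition state, and partner A has taken up 0.17 e of charge at the transition state. On the oxygen we compare O6 with a charge of -0.39 e at the reactant end of the path with O6 with a charge of -0.30 e at the transition state.

Next we put energies on the board. Energies are given in electronic energy at M06-2X/def2-TZVP//B3LYP-D3(BJ)/def2-SVP in the gas phase and a barrier is counted from the complex of the two partners, unless something else is named. For the bending, the electronic distortion energy of partner A at B3LYP-D3(BJ)/def2-SVP in the gas phase, 56.5 kcal/mol, is larger than that of partner B, 11.7 kcal/mol. The two bent partners then meet with an electronic interaction energy of -66.8 kcal/mol between the two distorted partners at the transition state at B3LYP-D3(BJ)/def2-SVP in the gas phase.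

How high is the climb? The calculation gives a barrier of 12.6 kcal/mol in electronic energy above the complex of the two partners at M06-2X/def2-TZVP//B3LYP-D3(BJ)/def2-SVP in the gas phase. And where does the step end? The path closes with a -32.9 kcal/mol reaction energy in electronic energy between the minima at the two ends of the path at M06-2X/def2-TZVP//B3LYP-D3(BJ)/def2-SVP in the gas phase.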